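`N#C[CH2:4][NH:6][CH:8]=[O:1]`

O1-C4 has to form and N6-C4 has to break in `N#C[CH2:4][NH:6][CH:8]=[O:1]>>[H]/[N:6]=[CH:8]/[O:1][CH2:4]C#N`. In this step a carbon-oxygen bond forms, a carbon-nitrogen bond breaks, a carbon-nitrogen single bond becomes a double bond and a carbon-oxygen double bond becomes a single bond; the steps of its class, steps that start from one molecule, taken from two public data sets and computed anew, all share this pattern of bonds between the same elements. Membership goes by the changing bonds and by which of them share an atom, not by what else the molecule bears; the largest member has 10 non-hydrogen atoms. The reactant is a formamide with one substituent on nitrogen. N6 bears one hydrogen, the formyl carbon C8 and the methylene carbon C4. C8 carries one hydrogen and is double-bonded to O1, an oxygen that bears nothing else. C4 carries two hydrogens and the cyano group, which is attached through its carbon. The molecule is drawn neutral, with no ring and no formal charge on any atom. The cyanomethyl unit, C4 with its two hydrogens and its cyano group, has to move from N6 to O1, two atoms that are both attached to C8. N6-C4 breaks and O1-C4 forms in the same step. At the saddle point the reacting atoms form a ring of four atoms: O1, C8, N6 and C4. C8-N6 rises to a double bond, and O1-C8 drops to a single bond. The product is an imidate whose new bond joins C4 to O1: O1 now bears C4 and C8, while N6, double-bonded to C8, bears a single hydrogen. Barriers from the minimum at the reactant end of the path, in electronic energy, in the gas phase, on geometries optimised at B3LYP-D3(BJ)/def2-SVP. -0.7 kcal/mol: by so much this step's barrier moves from B3LYP/def2-SVP, 71.9 kcal/mol, to B3LYP-D3(BJ)/def2-SVP, 71.2 kcal/mol. For that change the class's median is +0.3 kcal/mol over 122 steps computed alike; eight of ten lie between -0.5 kcal/mol and +1.0 kcal/mol; this step lies under the lower end of that span. In the median the class hardly moves, by +0.3 kcal/mol: what matters is the allowance; the barrier at B3LYP-D3(BJ)/def2-SVP of a next step computed alike is estimated by its barrier at B3LYP/def2-SVP with the class's median added, give or take 0.8 kcal/mol: the sum lay that near in eight of ten or more of the steps counted. With nothing added this step's barriers at B3LYP/def2-SVP and at B3LYP-D3(BJ)/def2-SVP lie 0.7 kcal/mol apart; once the median is added the distance is 1.0 kcal/mol (the sum: 72.2 kcal/mol): outside the allowance; here the barrier at B3LYP/def2-SVP taken as it is lies nearer than the sum. This step belongs to the 122 steps counted.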